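Start at the reactant end of the path, with the two molecules exactly as drawn, and take nothing beyond the drawing on trust. The step as drawn is `N#Cc1cccc([N:8]=[N+:9]=[N-:1])c1.O=C(C(F)(F)F)[CH:5]=[CH2:7]>>N#Cc1cccc([N:8]2[N:9]=[N:1][C@@H:5](C(=O)C(F)(F)F)[CH2:7]2)c1`.

On the left, N8 carries a benzene ring with a cyano group and is joined to N9, and N9 is joined to the terminal N1: a chain of three nitrogens, with a formal positive charge on N9 and a formal negative charge on N1. The partner holds the double bond C7-C5. C7 is a methylene end, and C5 carries a carbonyl group whose carbon bears the trifluoromethyl group.

On the right, N8, N9, N1, C5 and C7 stand in a ring of five atoms. Two bonds form: N8-C7 and N1-C5. Each end of the nitrogen chain is thus joined to one end of the double bond: N8 to the methylene end C7, and N1 to C5, the carbon with the carbonyl group. N8-N9 drops to a single bond. C7-C5 drops to a single bond as well. The cyano group, the benzene ring and the trifluoromethyl group keep their bonds as drawn.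

The step drawn here, read from left to right, is a 1,3-dipolar cycloaddition of an azide to an alkene.

Energies and distances lie outside any drawing, and a sceptic asks the calculation for them. For what comes next, here the level is B3LYP-D3(BJ)/def2-SVP in the gas phase, energies are told in electronic energy and a barrier is measured from the complex of the two partners, save where something else is named. Bond orders are Wiberg bond orders in the IAO basis.

How far apart are N8 and C7, and N1 and C5, at the opening of the stretch where the bonds change? 1% of the way along the stretch of the path in which the bonds change, the electronic energy at B3LYP-D3(BJ)/def2-SVP in the gas phase lies 7.0 kcal/mol above the complex of the two partners; N8-C7 measures 2.48 Å (bond order 0.08), N1-C5 measures 2.80 Å (0.03).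

Where does the transition state that joins N8 to C7 and N1 to C5 lie? 47% of the stretch of the path in which the bonds change lies before the transition state.

Is that figure the progress of N8-C7 and N1-C5, and is the transition state early or late? At the transition state the two forming bonds stand, on average, at 36% of their change in bond order; under 40% counts as early and over 60% as late, so it is early; the per cent of the stretch measures something else, the place on the way.

How high is the transition state that N8, C7, N1 and C5 have to pass? The calculation gives a barrier of 16.0 kcal/mol at B3LYP-D3(BJ)/def2-SVP in the gas phase, in electronic energy, above the complex of the two partners. Beside it stands a barrier of 19.6 kcal/mol at ωB97M-V/def2-TZVP//B3LYP-D3(BJ)/def2-SVP in the gas phase, in electronic energy, above the complex of the two partners.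

Now N8-C7 and N1-C5 once more, on the far side of the transition state: what lengths, what bond orders and what energy are found there? 96% of the way along the stretch of the path in which the bonds change, the electronic energy at B3LYP-D3(BJ)/def2-SVP in the gas phase lies 10.9 kcal/mol below the complex of the two partners; N8-C7 measures 1.51 Å (bond order 0.93), N1-C5 measures 1.65 Å (0.86). From the point at 96% of that stretch the energy has 7.2 kcal/mol yet to fall to the minimum at the product end of the path. The step has a reaction energy of -18.1 kcal/mol at B3LYP-D3(BJ)/def2-SVP in the gas phase, in electronic energy, between the minima at the two ends of the path.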